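`C=C(C(=O)OC)/[CH:8]=[CH:2]\[CH:6]=[CH:1]/[CH3:4]>>C=C(C(=O)OC)[CH2:8]/[CH:2]=[CH:6]\[CH:1]=[CH2:4]`

`C=C(c1ccc(C(F)(F)F)cc1)/[CH:8]=[CH:2]\[CH:6]=[CH:1]/[CH3:4]>>C=C(c1ccc(C(F)(F)F)cc1)[CH2:8]/[CH:2]=[CH:6]\[CH:1]=[CH2:4]`

One class holds both reactions shown: taken from left to right as drawn, either one is a [1,5]-sigmatropic hydrogen shift.

Common to both reactions is a chain of five labelled carbons, with C4 joined to C1, C1 to C6, C6 to C2 and C2 to C8; beyond C8 stands an unlabelled carbon that bears a terminal methylene. The left-hand side of the methoxycarbonyl member and of the 4-(trifluoromethyl)phenyl member is in each case one molecule in which C4 is a methyl end carrying H4. The right-hand side is an isomer of that molecule, in which C4 is a methylene end and C8 carries two hydrogens, the former H4 being one of them. The right-hand side has the H4-C8 bond, which the left-hand side lacks, and the H4-C4 bond is gone. C4-C1 rises to a double bond, and C6-C2 rises to a double bond. C1-C6 drops to a single bond, and C2-C8 drops to a single bond. The one group that is changed is the substituent on the unlabelled carbon: an ester group in the methoxycarbonyl member, and in the 4-(trifluoromethyl)phenyl member a benzene ring with a trifluoromethyl group para to the point of attachment. On the left-hand side and on the right-hand side alike, this group stands on the unlabelled carbon next to C8, one atom away from C8 and on no atom whose bonds change.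

One definition serves both members: right-hand side less left-hand side, taken between the reactant and the product, each at its lowest located minimum; the four reaction energies are electronic energies, computed for the gas phase; structures are not part of the comparison: reactants and products are those optimised at B3LYP-D3(BJ)/def2-SVP for both levels; lower means more negative or less positive, and a lower member is named only where the two differ by more than 1.0 kcal/mol.

For the reaction energy at B3LYP/def2-SVP the calculation returns 4.1 kcal/mol for the methoxycarbonyl member and 4.4 kcal/mol for the 4-(trifluoromethyl)phenyl member; with a difference of 0.3 kcal/mol no lower member is named.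

At B3LYP-D3(BJ)/def2-SVP the methoxycarbonyl member shows a reaction energy of 2.8 kcal/mol, the 4-(trifluoromethyl)phenyl member one of 4.6 kcal/mol, so that the methoxycarbonyl member lies 1.8 kcal/mol lower.

Subtracting the methoxycarbonyl member's reaction energy from the 4-(trifluoromethyl)phenyl member's gives the energy of a formal exchange: the 4-(trifluoromethyl)phenyl member's reaction forwards, the methoxycarbonyl member's backwards.

Putting B3LYP-D3(BJ)/def2-SVP in place of B3LYP/def2-SVP shifts the methoxycarbonyl member's reaction energy by -1.3 kcal/mol and the 4-(trifluoromethyl)phenyl member's by +0.2 kcal/mol; that takes the difference from +0.3 kcal/mol to +1.8 kcal/mol: a change of 1.5 kcal/mol.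

In this class, where 146 pairs of 105 reactions are counted, 0.4 kcal/mol is the median size of a difference's change, 0.6 kcal/mol that of a reaction energy's shift; in eight pairs out of ten the change is 0.8 kcal/mol or less; ranking is possible at B3LYP/def2-SVP for 77 pairs: at B3LYP-D3(BJ)/def2-SVP the ranking comes out the same in 68, opposite in none, too close to call in 9; the pairs counted for the class include this pair.

For a pair of the class that was not counted, no correction is applied: the difference at B3LYP/def2-SVP is taken over at B3LYP-D3(BJ)/def2-SVP, and eight times out of ten that misses by 0.8 kcal/mol or less; the lower member stays the lower in 68 of 77 pairs that can be ranked; a difference changes by 0.4 kcal/mol in the median, a reaction energy on its own shifts by 0.6 kcal/mol: more, though not twice as much; what is measured is the change of level, not the error of either level.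

The rule, applied to this pair, misses by 1.5 kcal/mol, outside the 0.8 kcal/mol allowed; at B3LYP/def2-SVP no lower member can be named, while at B3LYP-D3(BJ)/def2-SVP the methoxycarbonyl member lies lower.

How often such an estimate holds was counted on some computed cases of the class; for further cases it may hold less often.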